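Start with the anion as drawn, `C[C:8](=O)[O:2][N-:1][C:3](=[O:4])[CH2:9]c1ccc(Cl)cc1`. N1 carries the formal charge and sits between two groups. On one side it holds O2, and O2 carries an acetyl group through C8. On the other side it holds the carbonyl carbon C3, which is double-bonded to O4. C3 in turn carries the methylene carbon C9, and C9 carries a para-chlorophenyl ring.

The reaction as drawn is `C[C:8](=O)[O:2][N-:1][C:3](=[O:4])[CH2:9]c1ccc(Cl)cc1>>C[C:8](=O)[O-:2].Clc1ccc([CH2:9][N:1]=[C:3]=[O:4])cc1`. As drawn, from left to right, this step is a Lossen rearrangement of an O-acyl hydroxamate anion to an isocyanate and a carboxylate ion.

Lay the two sides next to each other and count neighbours. On the left, N1 has O2 and C3; on the right, it has C9 and C3. On the left, C9 has a ring carbon and C3; on the right, it has the same ring carbon and N1. Three bonds are drawn as changing partners: C9-N1 forms, C9-C3 breaks and N1-O2 breaks. C3-N1 rises to a double bond in the isocyanate. C8 stays on O2, and the acetyl part leaves as the carboxylate ion, which now holds the formal charge. The ring and its chlorine are drawn alike on both sides.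

Anyone planning work with this anion wants two things from the path: where the top lies, and how the bonds at N1 and C9 share out the change.

Barriers are counted from the minimum at the reactant end of the path; unless something else is named they are given in electronic energy, in a conductor-like polarizable continuum model of water, at B3LYP-D3(BJ)/ma-def2-SVP (with p functions on hydrogen); the geometries were optimised in that medium too. The bond orders are of Wiberg's kind, in the IAO basis and the charges are IAO charges.

The atoms to watch are C9, C3, N1 and O2: 2% into the stretch of the path in which the bonds change, the electronic energy at B3LYP-D3(BJ)/ma-def2-SVP (with p functions on hydrogen) in a conductor-like polarizable continuum model of water stands at 8.9 kcal/mol above the minimum at the reactant end of the path; C9-N1 is 2.35 Å long (bond order 0.03), C9-C3 is 1.57 Å long (0.89), N1-O2 is 1.63 Å long (0.80).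

Where does the transition state lie? The transition state comes at 41% of the stretch of the path in which the bonds change. At that saddle point the calculation gives a barrier of 26.3 kcal/mol in electronic energy above the minimum at the reactant end of the path at B3LYP-D3(BJ)/ma-def2-SVP (with p functions on hydrogen) in a conductor-like polarizable continuum model of water. Beside it stands a barrier of 30.5 kcal/mol in electronic energy above the minimum at the reactant end of the path at ωB97M-V/def2-TZVP//B3LYP-D3(BJ)/ma-def2-SVP (with p functions on hydrogen) in a conductor-like polarizable continuum model of water.

What do the same bonds look like at the top? 41% into the stretch of the path in which the bonds change, the electronic energy at B3LYP-D3(BJ)/ma-def2-SVP (with p functions on hydrogen) in a conductor-like polarizable continuum model of water stands at 26.3 kcal/mol above the minimum at the reactant end of the path; C9-N1 is 2.10 Å long (bond order 0.28), C9-C3 is 1.78 Å long (0.52), N1-O2 is 2.16 Å long (0.25).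

Of C9-N1 and N1-O2, which one moves first? Along the path C9-N1 lags behind N1-O2. On the stretch itself, N1-O2 reaches half of its change at 30% of the stretch of the path in which the bonds change, and C9-N1 reaches half of its change at 58% of that stretch. Along the path the bonds change in one stage.

Then look at C9, C3, N1 and O2 once more: 97% into the stretch of the path in which the bonds change, the electronic energy at B3LYP-D3(BJ)/ma-def2-SVP (with p functions on hydrogen) in a conductor-like polarizable continuum model of water stands at 11.6 kcal/mol below the minimum at the reactant end of the path; C9-N1 is 1.53 Å long (bond order 0.87), C9-C3 is 2.14 Å long (0.06), N1-O2 is 2.75 Å long (0.01).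

The point at 97% of that stretch is not the path's end: its energy stands 20.6 kcal/mol above the minimum at the product end of the path. The step has a reaction energy in electronic energy between the minima at the two ends of the path at B3LYP-D3(BJ)/ma-def2-SVP (with p functions on hydrogen) in a conductor-like polarizable continuum model of water that comes to -32.2 kcal/mol.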